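Four bonds to keep track of in `Brc1ccc([CH2:1][OH:9])cc1.COC[N:3]=[CH2:7]>>Brc1ccc([CH:1]=[O:9])cc1.COC[NH:3][CH3:7]`: H1-C7 and H9-N3 form, H1-C1 and O9-H9 break. Read it atom by atom. H1 leaves C1 and lands on C7, and H9 leaves O9 and lands on N3. Both hydrogens come from the alcohol and both go to the imine, one to each end of its carbon-nitrogen double bond. Two molecules go in and two come out, with nothing else on either side of the arrow. On the alcohol side, C1-O9 rises to a double bond, which leaves an aldehyde on the ring. On the imine side, C7-N3 drops to a single bond. The bromine on the ring and the methoxymethyl group on N3 are drawn alike on both sides.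

As drawn, from left to right, this step is an uncatalysed transfer of two hydrogens from an alcohol to an imine.

The drawing leaves the energies open. How high is the saddle point of this step at each level? How far apart do the levels put that number? And what is the reaction energy at each of them?

The saddle point and the minima on both sides were optimised at B3LYP-D3(BJ)/def2-SVP in the gas phase. The other two levels, PBE0-D3(BJ)/def2-TZVP and ωB97M-V/def2-TZVP, are single points on those geometries.

What follows is electronic energy at B3LYP-D3(BJ)/def2-SVP in the gas phase, with each barrier counted from the separated molecules, wherever nothing else is named. The level of the geometry itself comes out with a 13.9 kcal/mol barrier at B3LYP-D3(BJ)/def2-SVP in the gas phase, in electronic energy, above the separated molecules. Next in line, the calculation has a 17.7 kcal/mol barrier at PBE0-D3(BJ)/def2-TZVP//B3LYP-D3(BJ)/def2-SVP in the gas phase, in electronic energy, above the separated molecules. The third level gives a 25.5 kcal/mol barrier at ωB97M-V/def2-TZVP//B3LYP-D3(BJ)/def2-SVP in the gas phase, in electronic energy, above the separated molecules.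

Now the two ends of the path, aldehyde and amine against alcohol and imine. The level of the geometry has a -15.7 kcal/mol reaction energy at B3LYP-D3(BJ)/def2-SVP in the gas phase, in electronic energy, between the separate, relaxed molecules of the two sides. The second level has a -14.1 kcal/mol reaction energy at PBE0-D3(BJ)/def2-TZVP//B3LYP-D3(BJ)/def2-SVP in the gas phase, in electronic energy, between the separate, relaxed molecules of the two sides. The third level has a -13.0 kcal/mol reaction energy at ωB97M-V/def2-TZVP//B3LYP-D3(BJ)/def2-SVP in the gas phase, in electronic energy, between the separate, relaxed molecules of the two sides.

Back to the barrier, each single point set against the level of the geometry, in the same order. From B3LYP-D3(BJ)/def2-SVP to PBE0-D3(BJ)/def2-TZVP//B3LYP-D3(BJ)/def2-SVP the barrier, counted from the separated molecules, rises by 3.8 kcal/mol; both barriers are in electronic energy in the gas phase. For the third level, from B3LYP-D3(BJ)/def2-SVP to ωB97M-V/def2-TZVP//B3LYP-D3(BJ)/def2-SVP the barrier, counted from the separated molecules, rises by 11.6 kcal/mol; both barriers are in electronic energy in the gas phase.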